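In `FC(F)(F)[C:8]#[N+:3][S-:1].CC[C:9]#[C:5]C(=O)OC>>CC[c:9]1[c:8](C(F)(F)F)[n:3][s:1][c:5]1C(=O)OC`, a trifluoromethyl group sits on C8, the carbon triply bonded to N3, while an ethyl group sits on C9 and a methyl ester group on C5, the two carbons of the other triple bond. The step drawn here, read from left to right, is a 1,3-dipolar cycloaddition of a nitrile sulfide to an alkyne.

The molecule `FC(F)(F)[C:8]#[N+:3][S-:1]` is a chain of three reacting atoms, C8, N3 and S1, with a formal positive charge on N3 and a formal negative charge on S1. S1 bears nothing beyond its bond to N3, and N3 bears nothing beyond C8 and S1. The molecule `CC[C:9]#[C:5]C(=O)OC` holds one triple bond, C9-C5, and each of its two carbons bears one substituent. The ethyl group is joined to C9 through its methylene carbon, and the ester group is joined to C5 through its carbonyl carbon. Neither alkyne carbon bears a hydrogen. Two bonds form. C8-C9 joins the carbon end of the nitrile sulfide to the ethyl-bearing alkyne carbon, and S1-C5 joins its sulfur end to the ester-bearing alkyne carbon. No bond breaks as drawn. C8-N3 and C9-C5, each drawn as a triple bond in its reactant, are drawn as ring bonds in the product, `CC[c:9]1[c:8](C(F)(F)F)[n:3][s:1][c:5]1C(=O)OC`. That product holds a new five-membered ring of one sulfur, one nitrogen and three carbons, and it carries no formal charges. In it, S1 bears N3 and C5, C8 bears the trifluoromethyl group, C9 the ethyl group and C5 the ester group.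

Both barriers count from the separated molecules, at B3LYP-D3(BJ)/def2-SVP in the gas phase, with geometries and harmonic frequencies of that level; in this class two molecules meet at the saddle point. Zero-point energy is what a molecule's vibrations keep at absolute zero; a barrier takes in its change from starting point to saddle point. 2.7 kcal/mol in electronic energy, 3.3 kcal/mol with zero-point energy: a correction of +0.6 kcal/mol. Four in five of 337 counted reactions of the class show a correction from +0.3 kcal/mol to +0.8 kcal/mol, median +0.5 kcal/mol. Among these reactions a correction of +0.5 kcal/mol brought the electronic barrier to the one with zero-point energy, within a margin of 0.3 kcal/mol, in at least four cases in five. This reaction's own sum, 3.2 kcal/mol, misses the computed 3.3 kcal/mol by 0.1 kcal/mol: inside the margin.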